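`C1N[C:7]12[NH:4][NH:2]2`

Let me take this one slowly. Three atoms carry all the change: C7, N4 and N2, and at the saddle point the reacting atoms form a ring of three. I start from `C1N[C:7]12[NH:4][NH:2]2`. C7 is a spiro carbon here. On one side it is tied to a methylene group and a nitrogen, on the other side to N4 and N2, and each of those two nitrogens bears a hydrogen.

What has to happen? I read the product, `[H]/[N:2]=[NH+:4]\[C-:7]1CN1`. C7-N2 breaks. That is the only bond drawn as cut. N4 stays on C7 and now carries a formal positive charge, C7 carries a formal negative charge, and N4-N2 rises to a double bond. The other small ring, with its methylene group and its nitrogen, is untouched. Good, the step is clear.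

Now the energies. The saddle point and the minima on both sides were optimised at B3LYP-D3(BJ)/def2-SVP; the other levels are single points on those structures. Before any number, the convention: what follows is electronic energy at B3LYP-D3(BJ)/def2-SVP in the gas phase wherever nothing else is named, with each barrier counted from the minimum at the reactant end of the path.

What is open? How high is the barrier, and how does the number differ when another level is put on the same structures? I take the shifts one at a time, beginning with the same name minus its dispersion term. In the calculation, set against B3LYP-D3(BJ)/def2-SVP, B3LYP/def2-SVP//B3LYP-D3(BJ)/def2-SVP moves the barrier, counted from the minimum at the reactant end of the path, by 0.0 kcal/mol, which counts as about the same, both in electronic energy in the gas phase. Next level. Here, set against B3LYP-D3(BJ)/def2-SVP, M06-2X/def2-TZVP//B3LYP-D3(BJ)/def2-SVP raises the barrier, counted from the minimum at the reactant end of the path, by 7.6 kcal/mol, both in electronic energy in the gas phase.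

Now the barriers themselves, in that order of levels. The geometry's own level yields a barrier of 52.0 kcal/mol in electronic energy above the minimum at the reactant end of the path at B3LYP-D3(BJ)/def2-SVP in the gas phase. The next single point comes out as a barrier of 52.1 kcal/mol in electronic energy above the minimum at the reactant end of the path at B3LYP/def2-SVP//B3LYP-D3(BJ)/def2-SVP in the gas phase. The remaining one is a barrier of 59.6 kcal/mol in electronic energy above the minimum at the reactant end of the path at M06-2X/def2-TZVP//B3LYP-D3(BJ)/def2-SVP in the gas phase.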